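I start with the drawing: `COC(=O)[C:2](/[CH:1]=[CH:7]/c1ccncc1)=[N+:3]=[N-:9]>>COC(=O)[C:2]1=[CH:1][C@@H:7](c2ccncc2)[N:9]=[N:3]1`. The ester group sits on C2. C2 also carries the diazo unit, with N3 bound to C2 and N9 at its end. C1 bears one hydrogen and links C2 to C7. C7 bears one hydrogen and the pyridine ring.

I follow the atoms across the arrow. The new bond is C7-N9. C1-C2 rises to a double bond. C7-C1 drops to a single bond, and so does C2-N3. The product holds a five-membered ring.

The step drawn here, read from left to right, is a 1,5-electrocyclisation of a vinyldiazo compound to a 3H-pyrazole.

Now I ask how high the climb is. A forecaster saw these same structures before any energy existed. The forecaster reasoned that the ester group would stabilise the reactant and raise the barrier. It reasoned that the pyridine ring would make C7 a willing acceptor and partly compensate, but it mistook the polarity: this ring makes the far alkene carbon, C1, the electrophilic one. It thought that bending the chain into a ring shape would add a conformational cost. For the whole step, the forecaster judged that giving up the high-energy diazo group should make the reaction clearly downhill.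

Before any number, I fix my terms: unless something else is named, an energy here is an electronic energy at ωB97M-V/def2-TZVP on geometries from B3LYP-D3(BJ)/def2-SVP in the gas phase, and a barrier is counted from the reactant at its lowest located minimum. I commit to the base value, and the calculation gives a barrier of 28.4 kcal/mol in electronic energy above the reactant at its lowest located minimum at ωB97M-V/def2-TZVP//B3LYP-D3(BJ)/def2-SVP in the gas phase. The blind forecast of 24.0 kcal/mol for the barrier in electronic energy above the reactant at its lowest located minimum at ωB97M-V/def2-TZVP//B3LYP-D3(BJ)/def2-SVP in the gas phase lies 4.4 kcal/mol under the calculated value.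

That is one saddle point, and I can quote it in several kinds of energy. I take them in order. With zero-point energy, I write a barrier of 27.4 kcal/mol in electronic energy with zero-point energy above the reactant at its lowest located minimum at ωB97M-V/def2-TZVP//B3LYP-D3(BJ)/def2-SVP in the gas phase. In enthalpy, I write a barrier of 26.7 kcal/mol in enthalpy above the reactant at its lowest located minimum at ωB97M-V/def2-TZVP//B3LYP-D3(BJ)/def2-SVP in the gas phase. In free energy, I have a barrier of 28.5 kcal/mol in free energy (harmonic, 1 atm) above the reactant at its lowest located minimum at ωB97M-V/def2-TZVP//B3LYP-D3(BJ)/def2-SVP in the gas phase. Treating the low modes after Grimme, I have a barrier of 28.2 kcal/mol in free energy (low modes after Grimme, 1 atm) above the reactant at its lowest located minimum at ωB97M-V/def2-TZVP//B3LYP-D3(BJ)/def2-SVP in the gas phase.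

One choice remains. The standard state says at which reference pressure or concentration a free energy counts each species, and for a dissolved species it is a fixed concentration. With that choice, I note a barrier of 28.5 kcal/mol in free energy (harmonic, 1 M) above the reactant at its lowest located minimum at ωB97M-V/def2-TZVP//B3LYP-D3(BJ)/def2-SVP in the gas phase. Keeping Grimme's low modes as well, I note a barrier of 28.2 kcal/mol in free energy (low modes after Grimme, 1 M) above the reactant at its lowest located minimum at ωB97M-V/def2-TZVP//B3LYP-D3(BJ)/def2-SVP in the gas phase.

Now I leave the geometries alone and change the method. Keeping the structures of the saddle point and of the minima on both sides as B3LYP-D3(BJ)/def2-SVP gave them, the barrier in electronic energy above the reactant at its lowest located minimum in the gas phase is 28.2 kcal/mol at B3LYP-D3(BJ)/def2-SVP, 26.4 kcal/mol at B3LYP/6-31G(d), 30.5 kcal/mol at M06-2X/6-311+G(d,p), 29.7 kcal/mol at M06-2X/6-31G(d) and 28.4 kcal/mol at ωB97M-V/def2-TZVP. I take the shifts one at a time. To begin, in electronic energy in the gas phase, the change from B3LYP-D3(BJ)/def2-SVP to B3LYP/6-31G(d)//B3LYP-D3(BJ)/def2-SVP lowers the barrier, counted from the reactant at its lowest located minimum, by 1.8 kcal/mol. Next, in electronic energy in the gas phase, the change from B3LYP-D3(BJ)/def2-SVP to M06-2X/6-31G(d)//B3LYP-D3(BJ)/def2-SVP raises the barrier, counted from the reactant at its lowest located minimum, by 1.5 kcal/mol. Then, in electronic energy in the gas phase, the change from B3LYP-D3(BJ)/def2-SVP to M06-2X/6-311+G(d,p)//B3LYP-D3(BJ)/def2-SVP raises the barrier, counted from the reactant at its lowest located minimum, by 2.3 kcal/mol.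

Where does the step lead? The path ends with a reaction energy of -1.2 kcal/mol in electronic energy between the minima at the two ends of the path at ωB97M-V/def2-TZVP//B3LYP-D3(BJ)/def2-SVP in the gas phase. The geometry's own method has a reaction energy of 8.7 kcal/mol in electronic energy between the minima at the two ends of the path at B3LYP-D3(BJ)/def2-SVP in the gas phase. I also note a reaction energy of -1.5 kcal/mol in electronic energy between the separate, relaxed molecules of the two sides at ωB97M-V/def2-TZVP//B3LYP-D3(BJ)/def2-SVP in the gas phase. The blind forecast of -17.0 kcal/mol for the reaction energy in electronic energy between the separate, relaxed molecules of the two sides at ωB97M-V/def2-TZVP//B3LYP-D3(BJ)/def2-SVP in the gas phase lies 15.5 kcal/mol under the calculated value.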